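`C/[C:8](=[N:3]\O)[C:5](C)(N)[OH:2]`

What sits at the reacting atoms as drawn? C8 carries a methyl group and is double-bonded to N3, which carries a hydroxy group of its own. The neighbouring C5 carries a methyl group, an amino group and a second hydroxy group, whose oxygen is O2. The step as drawn is `C/[C:8](=[N:3]\O)[C:5](C)(N)[OH:2]>>C[C:8]1([OH:2])[N:3](O)[C:5]1(C)N`.

A class here gathers steps in which the same bonds change; in this step a carbon-nitrogen bond forms, a carbon-oxygen bond forms, a carbon-oxygen bond breaks and a carbon-nitrogen double bond becomes a single bond; its fellow members are steps that start from one molecule, from a public data set, recomputed here. Of a structure only the changing bonds, and which of them have an atom in common, decide on membership; 9 non-hydrogen atoms is the largest member's size.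

What kind of molecule is the reactant? It is one open-chain molecule with no ring in it. C5 bears no hydrogen atom, and C8 bears none either.

Which bonds change, and between which atoms? O2 leaves C5 for C8: C5-O2 breaks, and the new bond C8-O2 forms. N3 takes up the place on C5 that O2 gives up: C8-N3 drops to a single bond, and the new bond C5-N3 forms.

What shape do the reacting atoms take on the way? At the saddle point they form a ring of four atoms.

What is new in the product? A three-membered ring of C5, N3 and C8 has closed. C8 now bears a methyl group and the hydroxy group with O2, C5 a methyl group and the amino group, and the ring nitrogen N3 its hydroxy group.

Counted from the minimum at the reactant end of the path: electronic energies, gas phase, geometries from B3LYP-D3(BJ)/def2-SVP throughout. At B3LYP-D3(BJ)/def2-SVP this step's barrier is 55.0 kcal/mol, at ωB97M-V/def2-TZVP 57.7 kcal/mol: a move by +2.7 kcal/mol. Of its class 74 steps are computed alike: for them that move has a median of +0.9 kcal/mol, and eight of ten lie between -3.3 kcal/mol and +3.1 kcal/mol: this step lies inside that span. The class moves by +0.9 kcal/mol in the median, by less than its allowance; on a single step the median may help or not; what carries over to a next step computed alike is the barrier at B3LYP-D3(BJ)/def2-SVP plus the class's median, with an allowance of 4.2 kcal/mol, as an estimate of the barrier at ωB97M-V/def2-TZVP: in the class itself that held for eight of ten or more of the steps. This step itself: 55.0 kcal/mol at B3LYP-D3(BJ)/def2-SVP against 57.7 kcal/mol at ωB97M-V/def2-TZVP, 2.7 kcal/mol apart; with the median added 55.9 kcal/mol, 1.8 kcal/mol apart: within the allowance. This step is itself among the 74 steps counted.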